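`Fc1cc(F)cc([C:2]#[N+:1][CH2-:3])c1.C1CC[C:8](=[O:6])C1`

Two bonds have to be made here, C2-C8 and C3-O6, and we write them into the reaction on the board: `Fc1cc(F)cc([C:2]#[N+:1][CH2-:3])c1.C1CC[C:8](=[O:6])C1>>Fc1cc(F)cc([C:2]2=[N:1][CH2:3][O:6][C:8]23CCCC3)c1`. Let us read the left side slowly. C2 carries the ring with its two fluorine atoms and is joined to N1, which bears a formal positive charge, while C3 is a methylene end with a formal negative charge. On the other molecule, C8 is the carbonyl carbon of a five-membered carbocycle, and O6 is its oxygen. Now the right side. C8-O6 drops to a single bond, N1-C2 drops from a triple to a double bond, C8 is joined to C2, and O6 is joined to C3. Walking round the new ring, we pass C2, N1, C3, O6 and C8, which makes a five-membered ring, and C8 belongs to both five-membered rings of the product.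

The step drawn here, read from left to right, is a 1,3-dipolar cycloaddition of a nitrile ylide to a carbonyl group.

We locate the saddle point and the minima on both sides at B3LYP-D3(BJ)/def2-SVP, and every other level here is a single point on those geometries. That leaves three open questions for us. How high is the saddle point above the separated molecules? What does each of the other levels give for it? And what does each give for the whole step?

What follows is electronic energy at B3LYP-D3(BJ)/def2-SVP in the gas phase, with each barrier counted from the separated molecules, wherever nothing else is named. For the saddle point, the calculation finds a barrier of 4.5 kcal/mol at B3LYP-D3(BJ)/def2-SVP in the gas phase, in electronic energy, above the separated molecules. We now take the other levels in a fixed order, with the two levels that share a functional side by side, and then the remaining two. The row opens with a barrier of 6.6 kcal/mol at M06-2X/6-311+G(d,p)//B3LYP-D3(BJ)/def2-SVP in the gas phase, in electronic energy, above the separated molecules. Beside that entry we write a barrier of 8.0 kcal/mol at M06-2X/def2-TZVP//B3LYP-D3(BJ)/def2-SVP in the gas phase, in electronic energy, above the separated molecules. The third single point brings a barrier of 5.2 kcal/mol at PBE0-D3(BJ)/def2-TZVP//B3LYP-D3(BJ)/def2-SVP in the gas phase, in electronic energy, above the separated molecules. The row ends with a barrier of 5.8 kcal/mol at ωB97X-D/def2-SVP//B3LYP-D3(BJ)/def2-SVP in the gas phase, in electronic energy, above the separated molecules.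

Now we leave the saddle point and look at the two ends of the step, the separate starting molecules and the spiro product. For this pair, the optimisation level yields a reaction energy of -52.6 kcal/mol at B3LYP-D3(BJ)/def2-SVP in the gas phase, in electronic energy, between the separate, relaxed molecules of the two sides. In the same order as before, the next entry is a reaction energy of -57.4 kcal/mol at M06-2X/6-311+G(d,p)//B3LYP-D3(BJ)/def2-SVP in the gas phase, in electronic energy, between the separate, relaxed molecules of the two sides. Then comes a reaction energy of -56.3 kcal/mol at M06-2X/def2-TZVP//B3LYP-D3(BJ)/def2-SVP in the gas phase, in electronic energy, between the separate, relaxed molecules of the two sides. The third single point brings a reaction energy of -57.3 kcal/mol at PBE0-D3(BJ)/def2-TZVP//B3LYP-D3(BJ)/def2-SVP in the gas phase, in electronic energy, between the separate, relaxed molecules of the two sides. The final entry is a reaction energy of -60.1 kcal/mol at ωB97X-D/def2-SVP//B3LYP-D3(BJ)/def2-SVP in the gas phase, in electronic energy, between the separate, relaxed molecules of the two sides.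

We return to the barriers and go along the same row once more, this time writing a difference beside each entry. How far does each level stand from the level of the optimisation? For the opening entry, with B3LYP-D3(BJ)/def2-SVP as the reference, M06-2X/6-311+G(d,p)//B3LYP-D3(BJ)/def2-SVP gives a barrier, counted from the separated molecules, that is 2.1 kcal/mol higher, in electronic energy in the gas phase. Moving to its neighbour on the board, with B3LYP-D3(BJ)/def2-SVP as the reference, M06-2X/def2-TZVP//B3LYP-D3(BJ)/def2-SVP gives a barrier, counted from the separated molecules, that is 3.5 kcal/mol higher, in electronic energy in the gas phase. For the third entry, with B3LYP-D3(BJ)/def2-SVP as the reference, PBE0-D3(BJ)/def2-TZVP//B3LYP-D3(BJ)/def2-SVP moves the barrier, counted from the separated molecules, by no more than 0.7 kcal/mol, in electronic energy in the gas phase: the two values count as about the same. At the end of the row, with B3LYP-D3(BJ)/def2-SVP as the reference, ωB97X-D/def2-SVP//B3LYP-D3(BJ)/def2-SVP gives a barrier, counted from the separated molecules, that is 1.3 kcal/mol higher, in electronic energy in the gas phase.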